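In `C[C:4]#[N+:5][N-:7]c1ccccc1` the carbon C4 carries a methyl group and is drawn with a triple bond to N5, which bears the positive formal charge. N7, next to N5, bears the negative formal charge and a phenyl ring. In `C[C:6]#[C:8]CO` the triple bond C8-C6 has a methyl group on C6 and a hydroxymethyl group on C8.

What has to happen for these two molecules to give `C[c:4]1[n:5][n:7](-c2ccccc2)[c:6](C)[c:8]1CO`? C4-C8 forms and N7-C6 forms. C4, N5, N7, C6 and C8 then make up the five-membered ring of the product, with the two methyl groups on C4 and C6, the phenyl ring on N7 and the hydroxymethyl group on C8.

How high is the saddle point of this step, and how does the answer depend on the level that is asked? One convention comes before any energy: the level is B3LYP-D3(BJ)/def2-SVP in the gas phase and the energies are given in electronic energy, unless something else is named; a barrier is counted from the separated molecules. All other levels are single points on the structures optimised there.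

What does the other basis set do under the same functional name? The calculation finds that, in electronic energy in the gas phase, the change from B3LYP-D3(BJ)/def2-SVP to B3LYP-D3(BJ)/def2-TZVP//B3LYP-D3(BJ)/def2-SVP raises the barrier, counted from the separated molecules, by 2.2 kcal/mol.

And the two levels that share the next functional name? With the first of them, in electronic energy in the gas phase, the change from B3LYP-D3(BJ)/def2-SVP to M06-2X/6-31G(d)//B3LYP-D3(BJ)/def2-SVP raises the barrier, counted from the separated molecules, by 1.9 kcal/mol. With the second, in electronic energy in the gas phase, the change from B3LYP-D3(BJ)/def2-SVP to M06-2X/def2-TZVP//B3LYP-D3(BJ)/def2-SVP raises the barrier, counted from the separated molecules, by 5.5 kcal/mol.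

Two levels remain. For one of them, in electronic energy in the gas phase, the change from B3LYP-D3(BJ)/def2-SVP to PBE0-D3(BJ)/def2-SVP//B3LYP-D3(BJ)/def2-SVP moves the barrier, counted from the separated molecules, by 0.2 kcal/mol, which counts as about the same. For the other, in electronic energy in the gas phase, the change from B3LYP-D3(BJ)/def2-SVP to ωB97M-V/def2-TZVP//B3LYP-D3(BJ)/def2-SVP raises the barrier, counted from the separated molecules, by 3.6 kcal/mol.

Which barriers stand behind these shifts? Computed in the same order of levels, with the saddle point and the minima on both sides kept as optimised at B3LYP-D3(BJ)/def2-SVP, the barrier in electronic energy above the separated molecules in the gas phase comes to 3.8 kcal/mol at B3LYP-D3(BJ)/def2-SVP, 5.9 kcal/mol at B3LYP-D3(BJ)/def2-TZVP, 5.7 kcal/mol at M06-2X/6-31G(d), 9.2 kcal/mol at M06-2X/def2-TZVP, 3.9 kcal/mol at PBE0-D3(BJ)/def2-SVP and 7.3 kcal/mol at ωB97M-V/def2-TZVP.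

What does the ring closure give back at the geometry's own level and at the one with the other basis set? The products lie at a -105.3 kcal/mol reaction energy in electronic energy between the separate, relaxed molecules of the two sides at B3LYP-D3(BJ)/def2-SVP in the gas phase. On the same geometries comes a -96.7 kcal/mol reaction energy in electronic energy between the separate, relaxed molecules of the two sides at B3LYP-D3(BJ)/def2-TZVP//B3LYP-D3(BJ)/def2-SVP in the gas phase.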